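`C[C:4]#[N+:9][S-:1].COC[C:7](c1ncco1)=[O:2]`

A methyl group on C4, and on C7 a methoxymethyl group and an oxazole ring: these are the groups beside the reacting atoms in `C[C:4]#[N+:9][S-:1].COC[C:7](c1ncco1)=[O:2]>>COC[C@:7]1(c2ncco2)[S:1][N:9]=[C:4](C)[O:2]1`. The step drawn here, read from left to right, is a 1,3-dipolar cycloaddition of a nitrile sulfide to a carbonyl group. The left side holds two molecules. In the nitrile sulfide, C4 is drawn with a triple bond to N9, and N9 with a single bond to S1; N9 carries a formal positive charge and S1 a formal negative charge. The second molecule is a ketone, with O2 double-bonded to the carbonyl carbon C7. Its methoxymethyl group is attached through the methylene carbon, and its oxazole ring through the ring carbon that stands between the ring nitrogen and the ring oxygen. The right side holds one molecule, drawn without formal charges, and its five-membered ring consists of C7, S1, N9, C4 and O2. Two bonds form: C4-O2 forms between the nitrile carbon and the carbonyl oxygen, and S1-C7 forms between the sulfur and the carbonyl carbon. O2-C7 drops to a single bond. C4-N9 is drawn triple on the left and double on the right. No pair of atoms bonded on the left is parted on the right. C7 now bears four different groups, and the product is drawn with one configuration there. One set of geometries, optimised at B3LYP-D3(BJ)/def2-SVP, serves both levels; electronic energies in the gas phase are used throughout; each reaction energy is taken between the separate, relaxed molecules of the two sides. This step's reaction energy is -31.8 kcal/mol at B3LYP-D3(BJ)/def2-SVP and -27.9 kcal/mol at B3LYP-D3(BJ)/def2-TZVP; the shift is +3.9 kcal/mol. For this class (63 counted steps), the shift has a median of +2.9 kcal/mol, eight of ten from +2.2 kcal/mol to +3.5 kcal/mol; this step, one of those counted, lies over that span. Given a further step of the class, the reaction energy at B3LYP-D3(BJ)/def2-TZVP is estimated as the one at B3LYP-D3(BJ)/def2-SVP plus 2.9 kcal/mol; the margin is 0.7 kcal/mol (how far the span above reaches from its median); it is the shift's spread that the margin measures: how near either level comes to the true value is another matter. On this step: -31.8 kcal/mol plus 2.9 kcal/mol gives -28.9 kcal/mol, where B3LYP-D3(BJ)/def2-TZVP gives -27.9 kcal/mol, 1.0 kcal/mol away, outside the margin. B3LYP-D3(BJ)/def2-TZVP puts this step's reaction energy too high: on the same geometries ωB97M-V/def2-TZVP gives -39.1 kcal/mol.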